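Bonds to make and break, reading off `C[n:2]1[n:1][n:9][c:5](-c2ccc(-c3ccc([N+](=O)[O-])cc3)o2)[n:8]1>>C[N-:2][N+:8]#[C:5]c1ccc(-c2ccc([N+](=O)[O-])cc2)o1.[N:1]#[N:9]`: nothing is made between atoms that were apart, and C5-N9 and N2-N1 break. The reactant is a tetrazole, a five-membered ring of four nitrogens and one carbon. Going round it by label: N2 is bonded to N1, N1 to N9, N9 to C5, C5 to N8, and N8 back to N2. Both breaking bonds are ring bonds, and they flank N1-N9. N2 bears the methyl group as its third neighbour. C5 bears a furan ring, attached through a furan carbon next to the furan oxygen. The carbon on the other side of that oxygen carries a benzene ring, and that benzene ring has a nitro group at the position opposite the furan link. N1 and N9 leave the ring as dinitrogen, a separate molecule with a triple bond between them. An open chain of C5, N8 and N2 is what's new in the other product: C5 and N8 are joined by a triple bond, N8 carries a formal positive charge, and N2 carries a formal negative charge beside its methyl group.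

This reaction's class has a card (the numbers of one class's reactions, counted together), which rests on 48 reactions of our own computing; each is, as drawn, a loss of dinitrogen from a 2-substituted tetrazole to a nitrile imine; without exception they start from a 2-methyltetrazole whose position 5 bears a furan-2-yl ring with a group at its own position 5. Energies are electronic energies at ωB97M-V/def2-TZVP//B3LYP-D3(BJ)/def2-SVP in the gas phase; a barrier counts from the minimum at the reactant end of the path. The card's barriers have a median of 51.4 kcal/mol; eight of ten lie between 50.6 kcal/mol and 52.1 kcal/mol. As an estimate for a member left out, the median of the others has a mean absolute error of 0.5 kcal/mol; for 100% of the members it lies within two kcal/mol. For this reaction the estimate, the median of the other members, is 51.4 kcal/mol. This reaction's own calculation finds a barrier of 52.2 kcal/mol. This barrier lies at the upper edge of the span in which eight of ten of the card's barriers lie, within 0.1 kcal/mol of that end. At 0.8 kcal/mol too low, the estimate's miss is larger than the card's mean error of 0.5 kcal/mol. At the saddle point, C5-N9: between 1.80 Å and 1.81 Å in eight of ten of the card's reactions, 1.81 Å by the card's estimate, 1.81 Å in the calculation; N2-N1: between 2.07 Å and 2.13 Å in eight of ten of the card's reactions, 2.10 Å by the card's estimate, 2.13 Å in the calculation.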